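`[CH:8]1=[CH:6][CH2:5][S:4][CH:1]=[CH:2]1>>[CH:8](/[CH:6]=[CH2:5])=[CH:2]/[CH:1]=[S:4]`

`O=[N+]([O-])c1cccc([C:8]2=[CH:6][CH2:5][S:4][CH:1]=[CH:2]2)c1>>O=[N+]([O-])c1cccc(/[C:8]([CH:6]=[CH2:5])=[CH:2]/[CH:1]=[S:4])c1`

One class holds both reactions shown: taken from left to right as drawn, either one is a six-electron ring opening of a 2H-thiopyran, in which the bond from sulfur to the saturated ring carbon breaks, to an open-chain thiocarbonyl compound with a cis middle double bond.

The single change between the two reactions is the group on C8: the hydrogen member carries a hydrogen atom there, the 3-nitrophenyl member a 3-nitrophenyl group. The left-hand side of each reaction is a six-membered ring of five carbon atoms and one sulfur atom. Its atoms run S4, C5, C6, C8, C2, C1 and back to S4, with C5 as the saturated methylene carbon and double bonds at C6-C8 and C2-C1. The right-hand side of each reaction is an open chain in the sequence S4, C1, C2, C8, C6, C5, with sulfur at one end and a methylene carbon at the other. S4-C5 breaks, and the ring is gone. S4-C1 rises to a double bond, as do C5-C6 and C8-C2. C6-C8 drops to a single bond, and so does C2-C1. The changed group is bonded to C8 on both sides, an atom whose bonds to C6 and C2 change in each reaction. C8 belongs to neither end of the broken bond: C6 stands between C8 and C5. In the 3-nitrophenyl member, one carbon of the benzene ring is bonded to C8, and the nitro group stands meta to that carbon on both sides.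

Reactants and products keep the structures optimised at B3LYP-D3(BJ)/def2-SVP, at whichever level their energy is computed; one definition serves both members: right-hand side less left-hand side, taken between the reactant and the product, each at its lowest located minimum; which member has the lower, that is the more negative, reaction energy is said only for differences above 1.0 kcal/mol; what is compared throughout is the electronic reaction energy in the gas phase.

Taken at B3LYP-D3(BJ)/def2-SVP, the reaction energy is 12.9 kcal/mol in the hydrogen member's case and 15.3 kcal/mol in the 3-nitrophenyl member's; the hydrogen member's reaction energy is the lower of the two, by 2.4 kcal/mol.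

At B3LYP-D3(BJ)/def2-TZVP, 12.5 kcal/mol is computed as the reaction energy of the hydrogen member, 14.8 kcal/mol as that of the 3-nitrophenyl member; the hydrogen member's reaction energy is the lower of the two, by 2.3 kcal/mol.

Run the 3-nitrophenyl member's reaction forwards and the hydrogen member's backwards, on paper: the energy of that exchange is the 3-nitrophenyl member's reaction energy less the hydrogen member's.

Putting B3LYP-D3(BJ)/def2-TZVP in place of B3LYP-D3(BJ)/def2-SVP shifts the hydrogen member's reaction energy by -0.4 kcal/mol and the 3-nitrophenyl member's by -0.5 kcal/mol; the difference reads +2.4 kcal/mol at B3LYP-D3(BJ)/def2-SVP and +2.3 kcal/mol at B3LYP-D3(BJ)/def2-TZVP and so changes by 0.1 kcal/mol.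

From 242 reactions of this class 263 pairs were formed and counted: 0.4 kcal/mol is the median size of a difference's change, 0.6 kcal/mol that of a reaction energy's shift; in eight pairs out of ten the change is 0.7 kcal/mol or less; 222 pairs can be ranked at B3LYP-D3(BJ)/def2-SVP, and at B3LYP-D3(BJ)/def2-TZVP the ranking is unchanged in 216, reversed in none and lost, as too close, in 6; that count includes this pair.

If the pair is a new one of this class, the difference at B3LYP-D3(BJ)/def2-SVP is kept as the estimate at B3LYP-D3(BJ)/def2-TZVP, with 0.7 kcal/mol either way covering eight cases out of ten; the lower member stays the lower in 216 of 222 pairs that can be ranked; the 0.4 kcal/mol of a difference compares with 0.6 kcal/mol for a reaction energy on its own: larger, though not double; what is measured is the change of level, not the error of either level.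

For this pair the rule is off by 0.1 kcal/mol, a miss within the 0.7 kcal/mol that covers eight pairs in ten; at B3LYP-D3(BJ)/def2-SVP as at B3LYP-D3(BJ)/def2-TZVP, the lower reaction energy belongs to the hydrogen member.

How often such an estimate holds was counted on some computed cases of the class; for further cases it may hold less often.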